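`CC(C)/[CH:8]=[S+:2]/[O-:9].CNC(=O)[CH:4]=[CH2:3]>>CNC(=O)[C@@H:4]1[C@@H:8](C(C)C)[S:2][O:9][CH2:3]1`

`CC(C)/[CH:8]=[S+:2]/[O-:9].C1CC1[CH:4]=[CH2:3]>>CC(C)[C@@H:8]1[S:2][O:9][CH2:3][C@H:4]1C1CC1`

The two reactions shown share their class: either one, taken from left to right as drawn, is a 1,3-dipolar cycloaddition of a sulfine (a thiocarbonyl oxide) to an alkene.

One group on C4 separates the two reactions: the methylcarbamoyl member has a methylcarbamoyl group there, bound through its carbonyl carbon and with a methyl on its nitrogen, and the cyclopropyl member has a cyclopropyl ring, bound through one of its three ring carbons. The left-hand side of each reaction holds two molecules. One is the sulfine, the same in both members: C8 carries an isopropyl group and a hydrogen and is double-bonded to S2, and S2, formally positive, is bonded to O9, formally negative. The other is the alkene, with a methylene end at C3 and the varied group on its other carbon, C4. The right-hand side holds one molecule, a saturated five-membered ring running C8, S2, O9, C3, C4 and back to C8. On that side C8-C4 is a new bond and O9-C3 is a new bond. C8-S2 drops to a single bond, and C4-C3 drops to a single bond. The formal charges on S2 and O9 are gone. The varied group sits directly on C4, an atom whose bonds change: an alkene carbon on the left, and on the right a ring carbon bonded to C8 and C3, next to the isopropyl-bearing C8.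

For both members the reaction energy is taken between the separate, relaxed molecules of the two sides, right-hand side less left-hand side; which member has the lower, that is the more negative, reaction energy is said only for differences above 1.0 kcal/mol; in the solvent model no structure is relaxed again: reactants and products stand as optimised in the gas phase; what is compared throughout is the electronic reaction energy at B3LYP-D3(BJ)/def2-SVP.

The methylcarbamoyl member's reaction energy in the gas phase amounts to -46.7 kcal/mol, the cyclopropyl member's to -43.5 kcal/mol: the methylcarbamoyl member is lower in reaction energy by 3.2 kcal/mol.

Taken in a conductor-like polarizable continuum model of acetonitrile, the reaction energy is -41.1 kcal/mol in the methylcarbamoyl member's case and -40.1 kcal/mol in the cyclopropyl member's; the two differ by 1.0 kcal/mol: too close to call.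

Subtracting the methylcarbamoyl member's reaction energy from the cyclopropyl member's gives the energy of a formal exchange: the cyclopropyl member's reaction forwards, the methylcarbamoyl member's backwards.

The step from the gas phase to the conductor-like model of acetonitrile changes the reaction energy of the methylcarbamoyl member by +5.6 kcal/mol and that of the cyclopropyl member by +3.4 kcal/mol; with its sign, the difference is +3.2 kcal/mol before and +1.0 kcal/mol after the change, 2.2 kcal/mol apart.

For this class the count runs over 480 pairs, which draw on 376 reactions: by size, reaction energies shift by 3.4 kcal/mol in the median and differences change by 0.6 kcal/mol; eight in ten differences change by no more than 1.1 kcal/mol; of 374 pairs with a lower member in the gas phase, that member is still the lower in the conductor-like model of acetonitrile in 338, the other one in none, and the call is too close in 36; this pair is part of that count.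

Given a further pair from this class, carry the difference in the gas phase over unchanged; eight times out of ten the difference in the conductor-like model of acetonitrile lies within 1.1 kcal/mol of that; the ranking is kept in 338 of 374 ranked pairs; one reaction energy alone shifts by 3.4 kcal/mol in the median, at least double the 0.6 kcal/mol of a difference; whether the continuum model is right in itself, these counts do not say.

In this pair the difference changes by 2.2 kcal/mol, outside the rule's 1.1 kcal/mol; and a ranking is possible in the gas phase (the methylcarbamoyl member lower) but not in the conductor-like model of acetonitrile.

How often such an estimate holds was counted on some computed cases of the class; for further cases it may hold less often.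

Oxidised sulfur needs a larger basis than def2-SVP. B3LYP-D3(BJ)/def2-SVP puts the gas-phase reaction energies too low: on the same geometries ωB97M-V/def2-TZVP gives -37.1 kcal/mol for the methylcarbamoyl member and -35.2 kcal/mol for the cyclopropyl member.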